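In `O=c1o[cH:2][cH:6][cH:7][cH:1]1`, the carbonyl carbon stands next to C1 and the ring oxygen next to C2, and each of these two reacting carbons carries one hydrogen. In `CS(=O)(=O)[C:9](C)=[CH2:4]`, C9 carries a methyl group and a methylsulfonyl group, and C4 is a methylene end. The right side of the step is `CS(=O)(=O)[C@:9]1(C)[C@H:1]2C(=O)O[C@H:2]([CH:6]=[CH:7]2)[CH2:4]1`.

As drawn, from left to right, this step is a Diels-Alder reaction of a 2-pyrone with an alkene.

What is each molecule? The first is a six-membered ring of five carbons and one oxygen, with C1-C7 and C6-C2 drawn as double bonds and C7-C6 as a single bond. The second has C9-C4 as its one carbon-carbon double bond. The product is a bicyclic ester: a six-membered all-carbon ring with the ester group as a bridge.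

Which bonds are new, and which are gone? C1-C9 and C2-C4 form. C1-C7 and C6-C2 drop to single bonds, C7-C6 rises to a double bond, and C9-C4 drops to a single bond. No pair of atoms bonded on the left stands apart on the right.

What surrounds the reacting atoms in the product? C9 is bonded to sulfur and three carbons and carries no hydrogen. C1 joins the carbonyl carbon, C7 and C9. C2 joins the ring oxygen, C6 and C4. C4 is a methylene group between C2 and C9.

The comparison is of electronic energies in the gas phase; reaction energies are differences between the separate, relaxed molecules of the two sides; the geometries come from B3LYP-D3(BJ)/def2-SVP and stay the same at both levels.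

This step's reaction energy is -28.1 kcal/mol at B3LYP-D3(BJ)/def2-SVP and -18.6 kcal/mol at B3LYP-D3(BJ)/def2-TZVP: the reaction energy shifts by +9.5 kcal/mol.

For this class (317 counted steps), the shift has its median at +7.0 kcal/mol; +6.2 kcal/mol to +8.4 kcal/mol holds eight of ten; this step is among those counted and lies over that span.

For a further step in this class, the class's rule gives that step's reaction energy at B3LYP-D3(BJ)/def2-TZVP as the one at B3LYP-D3(BJ)/def2-SVP plus 7.0 kcal/mol, give or take 1.4 kcal/mol (how far that span reaches from its median); the margin tells how well the one level can stand in for the other in this class, not how accurate either is.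

Worked on this step, -28.1 kcal/mol plus 7.0 kcal/mol makes -21.1 kcal/mol, where B3LYP-D3(BJ)/def2-TZVP gives -18.6 kcal/mol; the two values lie 2.5 kcal/mol apart, outside the margin. For steps of this kind the more reliable ωB97M-V/def2-TZVP puts the reaction energy about 12 kcal/mol lower than B3LYP-D3(BJ)/def2-TZVP does, which would make it about -31 kcal/mol for this step.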